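Let us put the structures on the board and read them. The acetamido member is `CC(=O)Nc1c[cH:8][cH:9][cH:7][c:3]1[O:10][CH2:6][CH:5]=[CH2:4]`, and the trifluoromethoxy member is `FC(F)(F)Oc1c[cH:8][cH:9][cH:7][c:3]1[O:10][CH2:6][CH:5]=[CH2:4]`. In each, O10 links the ring carbon C3 to the allyl chain C6, C5, C4. C3 has two ring neighbours: C7, which carries a hydrogen, and the carbon that carries the varied group. The group we change thus sits on neither end of a bond that forms or breaks; it stands next to C3. We write the step for the acetamido member as `CC(=O)Nc1c[cH:8][cH:9][cH:7][c:3]1[O:10][CH2:6][CH:5]=[CH2:4]>>CC(=O)NC1=C[CH:8]=[CH:9][C@@H:7]([CH2:4][CH:5]=[CH2:6])[C:3]1=[O:10]`, and the trifluoromethoxy member is drawn the same way. C7-C4 forms and O10-C6 breaks in both. Along the way C3-O10 rises to a double bond, C5-C4 drops to a single bond and C6-C5 rises to a double bond.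

What might we look for from the drawings alone? The forecaster reasoned that the group would act mainly on O10 as that oxygen took on carbonyl character. It thought that the nitrogen-hydrogen bond of the acetamido group could point toward O10. That contact should be stronger at the transition state than in the reactant, and the forecaster reasoned that the amide nitrogen would also spread the developing charge. The trifluoromethoxy group would have no such hydrogen to offer. The forecaster argued that its inductive pull would weaken the donation of the ring toward C7. The forecaster concluded that the acetamido member would have the lower barrier, and it guessed a size for the gap.

Energies are given in electronic energy at ωB97M-V/def2-TZVP//B3LYP-D3(BJ)/def2-SVP in the gas phase and a barrier is counted from the reactant at its lowest located minimum, unless something else is named. The blind forecast that the acetamido member would have the lower barrier holds: the barrier in electronic energy above the reactant at its lowest located minimum at ωB97M-V/def2-TZVP//B3LYP-D3(BJ)/def2-SVP in the gas phase for the acetamido member, 36.0 kcal/mol, is lower than that for the trifluoromethoxy member, 39.8 kcal/mol. Concerning the gap itself, the blind forecast of 2.0 kcal/mol for the gap by which the acetamido member would lie below the other, both barriers taken in electronic energy above the reactant at its lowest located minimum at ωB97M-V/def2-TZVP//B3LYP-D3(BJ)/def2-SVP in the gas phase, came out 1.8 kcal/mol too small, which counts as a hit. Going from one member to the other, the barrier in electronic energy above the reactant at its lowest located minimum at ωB97M-V/def2-TZVP//B3LYP-D3(BJ)/def2-SVP in the gas phase of the trifluoromethoxy member lies 3.8 kcal/mol above that of the acetamido member.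

Now we turn to the two transition states. Bond orders are Wiberg bond orders in the IAO basis and charges are IAO charges, at B3LYP-D3(BJ)/def2-SVP. The neighbour of the varied group, C3, carries O10, and the next bonds to ask about are O10-C6 and C7-C4. O10-C6 is further along than C7-C4 at the transition state of the acetamido member, and at the transition state of the trifluoromethoxy member, O10-C6 is further along than C7-C4. The transition state is central in both members. How evenly do the two bonds change? The acetamido member shows a synchronicity of 0.66 at the transition state of the acetamido member, and the trifluoromethoxy member shows a synchronicity of 0.71 at the transition state of the trifluoromethoxy member. On O10 the calculation has -0.46 e on O10 at the transition state of the acetamido member, beside -0.44 e on O10 at the transition state of the trifluoromethoxy member. The two members are about the same in the mean share of their change in bond order that the two forming and breaking bonds have made, the charge on C7, the charge on C6 and the charge on C4, all at the transition state.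

Where does the step end? At the product, the reaction energy in electronic energy between the reactant and the product, each at its lowest located minimum at ωB97M-V/def2-TZVP//B3LYP-D3(BJ)/def2-SVP in the gas phase for the trifluoromethoxy member, 11.4 kcal/mol, is higher than that for the acetamido member, 5.1 kcal/mol. Last on the board, the barrier in electronic energy above the reactant at its lowest located minimum at B3LYP-D3(BJ)/def2-SVP in the gas phase for the trifluoromethoxy member, 32.9 kcal/mol, is higher than that for the acetamido member, 29.4 kcal/mol.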